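In `C[C@:2]12[C@H](C(N)=O)C[C@H:3]([N:1]=[N:5]1)[N:8]=[N:9]2>>C[C:2]1=[N:5][N:1]=[CH:3]C[C@H]1C(N)=O.[N:8]#[N:9]` the bonds that have to be broken are C2-N9 and N8-C3, and every other change is one of order between atoms already joined.

As drawn, from left to right, this step is a retro-Diels-Alder loss of dinitrogen from the bicyclic adduct of an azine and an alkene.

The reactant has two bridgeheads, C2 and C3, linked by three bridges of two atoms each: N5 and N1, N9 and N8, and a pair of carbons. C2 bears a methyl group and is bonded to N5, N9 and the bridge carbon that carries a primary carboxamide group. C3 bears one hydrogen and is bonded to N1, N8 and the methylene carbon of the same bridge. N8 and N9 leave as dinitrogen, `[N:8]#[N:9]`, and N9-N8 rises to a triple bond. The other product, `C[C:2]1=[N:5][N:1]=[CH:3]C[C@H]1C(N)=O`, is a six-membered ring. In it C2-N5 rises to a double bond at the methyl-bearing carbon, C3-N1 rises to a double bond at the carbon with the hydrogen, and N1-N5 drops to a single bond.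

Gas phase, electronic energies, barriers from the reactant at its lowest located minimum; the geometries come from B3LYP-D3(BJ)/def2-SVP. Between B3LYP-D3(BJ)/def2-SVP and B3LYP-D3(BJ)/def2-TZVP this step's barrier moves by -1.6 kcal/mol: from 9.2 kcal/mol to 7.6 kcal/mol. Eight of ten of the 376 steps of its class computed alike show a move between -1.5 kcal/mol and -1.1 kcal/mol, with a median of -1.3 kcal/mol: this step lies under the lower end of that span. Take the barrier at B3LYP-D3(BJ)/def2-SVP of a next step computed alike and add the median of its class; the barrier at B3LYP-D3(BJ)/def2-TZVP should lie within 0.2 kcal/mol of that: it held in eight of ten or more of these steps. Taken as it is, this step's barrier at B3LYP-D3(BJ)/def2-SVP misses the one at B3LYP-D3(BJ)/def2-TZVP by 1.6 kcal/mol; the class's median added gives a sum of 7.9 kcal/mol, 0.3 kcal/mol away: outside the allowance. The 376 steps counted include this step.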